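We begin at the frontier orbitals, and for that we name the two molecules on the board: partner A is `C[C:7](C)=[O+:4][O-:8]`, which bears O4, C7 and O8, and partner B is `[SH:1]CC1CCC1`, which bears S1 and H1. For partner A we write up the HOMO of partner A at -6.0 eV at B3LYP-D3(BJ)/def2-SVP and the LUMO of partner A at -1.6 eV at B3LYP-D3(BJ)/def2-SVP. For partner B we write up the HOMO of partner B at -6.3 eV at B3LYP-D3(BJ)/def2-SVP and the LUMO of partner B at 0.8 eV at B3LYP-D3(BJ)/def2-SVP. Which pairing of filled and empty orbital do we look at? Here the gap from the HOMO of partner B to the LUMO of partner A at B3LYP-D3(BJ)/def2-SVP, 4.7 eV, is smaller than the gap from the HOMO of partner A to the LUMO of partner B at B3LYP-D3(BJ)/def2-SVP, 6.8 eV.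

Now the step itself, as we draw it: `C[C:7](C)=[O+:4][O-:8].C1CC(C[SH:1])C1>>C[C:7](C)([O:4][OH:8])[S:1]CC1CCC1`. The step drawn here, read from left to right, is an addition of the S-H bond of a single thiol molecule across a carbonyl oxide, computed in the gas phase.

Let us read the structures. C7 carries two methyl groups, O4 carries the formal plus charge, and O8 carries the formal minus charge. Partner B has a four-membered carbon ring, linked through a methylene group to the sulfur. Two bonds must form, C7-S1 and O8-H1, and S1-H1 breaks. C7-O4 drops to a single bond. So the questions on our board are these. Does the sulfur reach the carbon while the hydrogen is still on the sulfur? How long is each bond at the saddle point, how far has each come, and does charge cross from one partner to the other?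

We start from S1-H1 measuring 1.36 Å at the reactant end of the path. The optimised saddle point, with a single imaginary frequency of 347i cm-1, has lengths of 2.62 Å for C7-S1 and 1.55 Å for O8-H1 and 1.46 Å for S1-H1 at the transition state.

Bond orders come next, and by bond order is meant the Wiberg bond order in the IAO basis, by charge the IAO charge, at B3LYP-D3(BJ)/def2-SVP. C7-S1 has covered 27% of the way to its product bond order at the transition state. O8-H1 has covered 24% of the way to its product bond order, and S1-H1 has covered 22% of the way to its product bond order. For the two bonds to the hydrogen, at the transition state, O8-H1 and S1-H1 are about equally far along, and along the path O8-H1 and S1-H1 change together. On average the three forming and breaking bonds stand at 25% of their change in bond order at the transition state, and this is an early transition state. The calculation assigns this structure a synchronicity of 0.94 at the transition state, and along the path the bonds change in one stage.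

What does the imaginary mode move? Of the stretching of the three forming and breaking bonds in the imaginary mode, O8-H1 makes up 73%.

Does charge cross between the partners? Partner B has given up 0.04 e of charge at the transition state, and partner A has taken up 0.04 e of charge at the transition state.

How high is the barrier? For that we fix our reference: what follows is electronic energy at ωB97M-V/def2-TZVP on geometries from B3LYP-D3(BJ)/def2-SVP in the gas phase, with each barrier counted from the separated molecules, wherever nothing else is named. The calculation arrives at a -3.8 kcal/mol barrier above the separated molecules, in electronic energy at ωB97M-V/def2-TZVP//B3LYP-D3(BJ)/def2-SVP in the gas phase. The second reference gives a 5.7 kcal/mol barrier above the complex of the two partners, in electronic energy at ωB97M-V/def2-TZVP//B3LYP-D3(BJ)/def2-SVP in the gas phase. The minus sign means that the saddle point lies below the separated molecules, which first bind to a complex 9.5 kcal/mol below them.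

Where does the step end? The two sides stand apart by a -43.2 kcal/mol reaction energy between the separate, relaxed molecules of the two sides, in electronic energy at ωB97M-V/def2-TZVP//B3LYP-D3(BJ)/def2-SVP in the gas phase.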